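At the reactant end of the path two molecules lie side by side with every bond still as drawn: the azide `CC(C)(C)[N:9]=[N+:2]=[N-:8]` and the acrylamide `NC(=O)[CH:4]=[CH2:6]`. In the azide, N9 bears the tert-butyl group, N2 is the central nitrogen with the formal positive charge, and N8 is the terminal nitrogen with the formal negative charge. In the alkene, C4 bears the carboxamide group and C6 is the unsubstituted methylene end. The product `CC(C)(C)[N:9]1[N:2]=[N:8][CH2:6][C@@H:4]1C(N)=O` is a ring made of three nitrogen atoms and two carbon atoms. It shows at once which connections have to be made. N9-C4 forms, joining the substituted nitrogen to the substituted carbon. N8-C6 forms, joining the terminal nitrogen to the methylene carbon. Within the alkene, C4-C6 drops to a single bond, and within the azide N9-N2 drops to a single bond. The reacting atoms N9, N2, N8, C6 and C4 make up a ring of five atoms at the transition state, and the arrangement of the acrylamide there is s-trans.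

The drawn structures settle the connectivity and leave several matters open. Does the path pass through an intermediate, or does it run through in a single sweep? Where along the stretch of bond change does the energy maximum lie? How long are the two new bonds there, and how high is the barrier?

Two conventions are needed for what comes next. For the bonding analysis, bond orders are Wiberg bond orders in the IAO basis. For the energetics, the level is B3LYP-D3(BJ)/def2-SVP in the gas phase and the energies are given in electronic energy, unless something else is named; a barrier is counted from the complex of the two partners.

On the question of an intermediate, the path runs in one stage. The two contacts N9-C4 and N8-C6 are therefore the things to watch along one continuous profile, and the natural place to start is the beginning of the stretch, where the separations between the two nitrogen termini and the two alkene carbons can be read. The optimised path shows that at 3% of the stretch of the path in which the bonds change the electronic energy at B3LYP-D3(BJ)/def2-SVP in the gas phase is 8.1 kcal/mol above the complex of the two partners, with N9-C4 at 2.55 Å (bond order 0.05), N8-C6 at 2.61 Å (0.06).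

The next thing to look at is the top of the profile, again through the same two nitrogen-carbon distances and their bond orders. As to its position, the transition state lies at 47% of the stretch of the path in which the bonds change, and judged by how far the bond changes have come, the transition state is early. In the calculation, at 47% of the stretch of the path in which the bonds change the electronic energy at B3LYP-D3(BJ)/def2-SVP in the gas phase is 18.5 kcal/mol above the complex of the two partners, with N9-C4 at 2.16 Å (bond order 0.33), N8-C6 at 2.07 Å (0.41).

How far along must one go until each new bond has covered the midpoint of its change? For the bond at the substituted ends, N9-C4 is half changed at 60% of the stretch of the path in which the bonds change. For the bond at the methylene end, N8-C6 is half changed at 53% of that stretch. The calculation gives these two positions and says nothing further on a sequence between the two bonds.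

What remains is the height of the climb. The profile followed above corresponds to a barrier of 18.5 kcal/mol in electronic energy above the complex of the two partners at B3LYP-D3(BJ)/def2-SVP in the gas phase. A single-point evaluation on the same geometries yields a barrier of 22.5 kcal/mol in electronic energy above the complex of the two partners at ωB97M-V/def2-TZVP//B3LYP-D3(BJ)/def2-SVP in the gas phase.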